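`C[C:4]#[N+:3][CH2-:5].O=C1OC[CH:1]=[CH:8]1`

One group on C4 is all that separates these two reactions: the methyl member is drawn as `C[C:4]#[N+:3][CH2-:5].O=C1OC[CH:1]=[CH:8]1>>C[C:4]1=[N:3][CH2:5][C@@H:1]2COC(=O)[C@H:8]12` and the hydrogen member as `[CH:4]#[N+:3][CH2-:5].O=C1OC[CH:1]=[CH:8]1>>O=C1OC[C@H:1]2[CH2:5][N:3]=[CH:4][C@@H:8]12`. Both start from the same partner, `O=C1[CH:8]=[CH:1]CO1`, and the other molecule carries the change, `[CH2-:5][N+:3]#[C:4]C` against `[CH:4]#[N+:3][CH2-:5]`. As someone who makes molecules, the first thing I check is where the new group sits. As drawn, C4-C8 forms on one side and C5-C1 forms on the other, while C8-C1 drops to a single bond and N3-C4 drops from a triple to a double bond. The methyl group stands directly on an atom that gains a bond.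

Three questions come from that. How high is the barrier with each group? Does the bond at C4 respond, the other new bond, or both? Where does the charge sit on the reacting carbons?

To compare the two, unless the sentence names something else, read every energy as electronic energy at ωB97M-V/def2-TZVP on geometries from B3LYP-D3(BJ)/def2-SVP in the gas phase and every barrier as measured from the separated molecules. In the calculation, from the hydrogen member to the methyl member the barrier in electronic energy above the separated molecules at ωB97M-V/def2-TZVP//B3LYP-D3(BJ)/def2-SVP in the gas phase goes down by 4.2 kcal/mol, from 4.9 kcal/mol to 0.7 kcal/mol.

Next come the two transition states, and here bond orders are Wiberg bond orders in the IAO basis and charges are IAO charges, at B3LYP-D3(BJ)/def2-SVP. C4 carries the changed group. The next thing to look at is the new bond at that atom, C4-C8. C4-C8 at the transition state of the hydrogen member, 2.41 Å, is shorter than that bond at the transition state of the methyl member, 2.45 Å. Then comes the other new bond, C5-C1, which starts at the carbon on the far side of N3. C5-C1 at the transition state of the hydrogen member, 2.44 Å, is shorter than that bond at the transition state of the methyl member, 2.52 Å.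

Inside each structure, how do the two bonds stand against each other? C4-C8 at the transition state of the hydrogen member, 2.41 Å, and C5-C1, 2.44 Å, are about the same, and C5-C1 and C4-C8 are about equally far along at the transition state of the hydrogen member. C5-C1 at the transition state of the methyl member, 2.52 Å, is longer than C4-C8, 2.45 Å. Along the path, the transition state is early in both members.

Where does each reaction end? Both finish with a new ring fused to the old one, `CC1=NC[C@@H]2COC(=O)[C@H]12` and `O=C1OC[C@H]2CN=C[C@@H]12`. For the overall step, the reaction energy in electronic energy between the separate, relaxed molecules of the two sides at ωB97M-V/def2-TZVP//B3LYP-D3(BJ)/def2-SVP in the gas phase for the hydrogen member, -73.3 kcal/mol, is higher than that for the methyl member, -76.3 kcal/mol. A second pair of barriers sits beside the first: the barrier in electronic energy above the separated molecules at B3LYP-D3(BJ)/def2-SVP in the gas phase for the methyl member, -2.9 kcal/mol, is lower than that for the hydrogen member, 2.0 kcal/mol.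

Now the charges on the two reagent carbons that gain bonds. At C4, where the group sits, the charge on C4 at the transition state of the methyl member, 0.11 e, is more positive than that at the transition state of the hydrogen member, -0.07 e. On the side of the ring partner, the two members are about the same in the charge on C8 and the charge on C1, all at the transition state. At C5, the charge on C5 at the transition state of the methyl member, -0.29 e, is more negative than that at the transition state of the hydrogen member, -0.25 e.

Does the charge on C5 go along with the barrier in this pair?

In this pair the lower barrier in electronic energy above the separated molecules at ωB97M-V/def2-TZVP//B3LYP-D3(BJ)/def2-SVP in the gas phase goes with the more negative charge on C5 at the transition state.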